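Begin at the reactant end of the path, with the drawing, the one thing here that needs no trust: `Br[C:1]#[N+:9][O-:4].C[C:8](C)=[CH:2]c1ccncc1>>C[C:8]1(C)[O:4][N:9]=[C:1](Br)[C@@H:2]1c1ccncc1`

The step drawn here, read from left to right, is a 1,3-dipolar cycloaddition of a nitrile oxide to an alkene.

Check the left side atom by atom. In `Br[C:1]#[N+:9][O-:4]` the bromine is bonded to C1, C1 is drawn with a triple bond to N9, and N9, with its formal positive charge, carries O4, which has the formal negative charge. In `C[C:8](C)=[CH:2]c1ccncc1` C8 bears two methyl groups and a double bond to C2, and C2 bears one hydrogen and the pyridine ring.

Now the right side, `C[C:8]1(C)[O:4][N:9]=[C:1](Br)[C@@H:2]1c1ccncc1`. Two bonds form: C1-C2 and O4-C8. On the left, C1 and C2 belong to different molecules, and so do O4 and C8. Walk round the new ring and count: C1, C2, C8, O4, N9, and back to C1, a ring of five atoms. C2-C8 drops to a single bond. C1-N9 is drawn as a double bond on the right. The bromine stays on C1, and both methyl groups stay on C8.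

The drawing is silent on energies and on how far any bond has moved. For what comes, the terms must be stated. Energies are given in electronic energy at B3LYP-D3(BJ)/def2-SVP in the gas phase and a barrier is counted from the complex of the two partners, unless something else is named. Bond orders are Wiberg bond orders in the IAO basis.

How far apart do C1 and C2 stand, and O4 and C8, at a point close to the start of the stretch in which the bonds change? Once 3% of the stretch of the path in which the bonds change lies behind, the electronic energy at B3LYP-D3(BJ)/def2-SVP in the gas phase has come to 9.4 kcal/mol above the complex of the two partners; C1-C2 measures 2.54 Å (bond order 0.06), O4-C8 measures 2.62 Å (0.05).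

C1-C2 and O4-C8 are the bonds to hold in view. Where on the path does the transition state lie? The transition state lies at 26% of the stretch of the path in which the bonds change. Is that position early or late, and by what measure? Early or late is judged here by the bond orders: on average the two forming bonds have come 22% of their way at the transition state (early under 40%, late over 60%), which makes it early; the place on the way, in per cent of the stretch, is a second measure.

How high does that saddle point stand? The calculation gives it a barrier that comes to 13.2 kcal/mol above the complex of the two partners, in electronic energy at B3LYP-D3(BJ)/def2-SVP in the gas phase. Beside it stands a barrier that comes to 15.8 kcal/mol above the complex of the two partners, in electronic energy at ωB97M-V/def2-TZVP//B3LYP-D3(BJ)/def2-SVP in the gas phase.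

Along the path the bonds change in one stage. Beyond the transition state, what lengths and bond orders do C1-C2 and O4-C8 carry? Once 77% of the stretch of the path in which the bonds change lies behind, the electronic energy at B3LYP-D3(BJ)/def2-SVP in the gas phase has come to 16.2 kcal/mol below the complex of the two partners; C1-C2 measures 1.66 Å (bond order 0.88), O4-C8 measures 1.91 Å (0.64).

Caution: the point at 77% of that stretch is not the path's end: its energy stands 26.4 kcal/mol above the minimum at the product end of the path. The calculation finds a -42.6 kcal/mol reaction energy between the minima at the two ends of the path, in electronic energy at B3LYP-D3(BJ)/def2-SVP in the gas phase. This step's reaction energy is better taken from ωB97M-V/def2-TZVP, which on the same geometries gives -53.4 kcal/mol.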